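In `C[C@@H:4]1[CH:6]=[C:3](c2ccccn2)[CH2:2][N:8]=[N:1]1>>C/[CH:4]=[CH:6]\[C:3](c1ccccn1)=[CH2:2].[N:8]#[N:1]`, C4-N1 and C2-N8 break, and no bond forms between atoms that were unbonded in the reactant. The reactant is a six-membered ring of four carbons and two nitrogens, with one carbon-carbon and one nitrogen-nitrogen double bond. N1 and N8 are doubly bonded to each other, and C6 and C3 share the carbon-carbon double bond. C4 is a stereogenic carbon bearing a methyl group and a hydrogen, and it is bonded to N1 and C6. C2 is a methylene group bonded to N8 and C3. C3 carries a pyridine ring, joined through the ring carbon next to the pyridine nitrogen, and C6 carries one hydrogen. As the ring opens, N8-N1 rises to a triple bond and the two nitrogens leave as dinitrogen. The remaining four ring carbons form an open-chain diene: C6-C3 drops to a single bond, and C4-C6 and C3-C2 each rise to a double bond. The new double bond at C4 has the methyl group and C3 on the same side, and C2 ends the chain as a terminal methylene.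

For this reaction's class there is a card (the numbers of one class's reactions, counted together), made from 48 reactions that we computed ourselves; as drawn, each is a retro-Diels-Alder loss of dinitrogen from a 3,6-dihydropyridazine to a diene; these reactions all start from a 3,6-dihydropyridazine with groups beside nitrogen and on the double bond; of each the card counts the path that forms the new stereogenic double bond in the (Z) form. Electronic energies throughout, at ωB97M-V/def2-TZVP//B3LYP-D3(BJ)/def2-SVP in the gas phase; barriers are measured from the minimum at the reactant end of the path. The card's barriers: median 14.0 kcal/mol; eight in ten from 11.0 kcal/mol to 16.7 kcal/mol. With each member left out in turn, the median of the others misses its barrier by 2.1 kcal/mol on the mean and comes within two kcal/mol for 40% of them. Left out in its turn, this reaction is given 14.0 kcal/mol. The calculation on this reaction itself puts the barrier at 16.8 kcal/mol. Against the card's middle eight tenths this barrier lies at the span's upper edge, within 0.1 kcal/mol of that end. The estimate is 2.8 kcal/mol too low; this miss is larger than the card's mean error, 2.1 kcal/mol. The card tells the two breaking bonds by their length: in each of its reactions the shorter one and the longer one; at the saddle point, for the shorter breaking bond (C2-N8 here) the card's middle eight tenths run from 1.71 Å to 1.84 Å, the card's estimate is 1.80 Å, the calculated length 1.84 Å; for the longer breaking bond (C4-N1 here) the card's middle eight tenths run from 1.85 Å to 1.97 Å, the card's estimate is 1.88 Å, the calculated length 1.88 Å.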